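Two bonds have to be made in `COC(=O)[C:4]#[N+:5][N-:2]C.CCC[C:1]#[C:8]C>>CCC[c:1]1[n:2](C)[n:5][c:4](C(=O)OC)[c:8]1C`, C4-C8 and N2-C1, and no bond breaks.

As drawn, from left to right, this step is a 1,3-dipolar cycloaddition of a nitrile imine to an alkyne.

On the left I have two molecules. The nitrile imine `C[N-:2][N+:5]#[C:4]C(=O)OC` is a short open chain: C4 carries a methyl ester group and is drawn triple-bonded to N5, which holds the positive formal charge. N5 is joined to N2, which holds the negative formal charge and carries a methyl group. In the alkyne `C[C:8]#[C:1]CCC`, C1 carries a propyl group and C8 a methyl group, with a triple bond between them. On the right stands one molecule, the pyrazole `CCC[c:1]1[c:8](C)[c:4](C(=O)OC)[n:5][n:2]1C`, with a ring of five atoms running C1, N2, N5, C4, C8 and back to C1. The new bond C4-C8 joins the ester-bearing carbon to the methyl-bearing alkyne carbon. The new bond N2-C1 joins the methylated nitrogen to the propyl-bearing alkyne carbon. The formal charges on N5 and N2 are gone in the product. C8-C1 and C4-N5, each triple on the left, are ring bonds on the right, each drawn double in a Kekulé structure. N5 carries no substituent, and each of the other four ring atoms carries one.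

All energies are electronic energies in the gas phase; a reaction energy is the difference between the separate, relaxed molecules of the two sides; only the level of the energy changes: the geometries are those of B3LYP-D3(BJ)/def2-SVP. For this step the calculation gives a reaction energy of -101.8 kcal/mol at B3LYP/def2-SVP and of -111.8 kcal/mol at B3LYP-D3(BJ)/def2-SVP, a shift of -10.0 kcal/mol. For this class (384 counted steps), the median shift is -7.7 kcal/mol and eight of ten fall between -9.7 kcal/mol and -5.3 kcal/mol; among those counted, this step lies under that span. For a further step of this class, the reaction energy at B3LYP-D3(BJ)/def2-SVP is estimated as the one at B3LYP/def2-SVP less 7.7 kcal/mol, with a margin of 2.4 kcal/mol, as far as that span reaches from the median; such a margin covers the move from one level to the other and says nothing of the error left at the second. For this step the rule yields -101.8 kcal/mol less 7.7 kcal/mol, that is -109.5 kcal/mol; the calculation at B3LYP-D3(BJ)/def2-SVP has -111.8 kcal/mol; 2.3 kcal/mol apart, inside the margin; a step beyond the span's end nearer the median can still lie inside the margin, which is the span's longer side.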